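Start with the two partners and read the groups straight off the drawing. In `O=[C:4]=[C:5](F)F` you see C4 carrying the oxygen and C5 carrying two fluorines, and a double bond joins C4 to C5. In `CC[C:8]#[C:6]C(C)(C)C` you see C8 carrying an ethyl group and C6 carrying a tert-butyl group, and a triple bond joins C8 to C6. The step is drawn as `O=[C:4]=[C:5](F)F.CC[C:8]#[C:6]C(C)(C)C>>CC[C:8]1=[C:6](C(C)(C)C)[C:4](=O)[C:5]1(F)F`. The step drawn here, read from left to right, is a [2+2] cycloaddition of a ketene with an alkyne to a cyclobutenone.

Now compare the two ends of that drawing. Which bonds are new? C5-C8 forms, and C4-C6 forms, so the carbon with the fluorines ends up joined to the carbon with the ethyl group, and the carbon with the oxygen ends up joined to the carbon with the tert-butyl group. Those two new bonds close a four-membered ring in the product, `CC[C:8]1=[C:6](C(C)(C)C)[C:4](=O)[C:5]1(F)F`. What becomes of the old links? In the product, C5-C4 is a single bond and C6-C8 is a double bond, while the oxygen stays on C4 and the two fluorines stay on C5.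

Now walk along the path from the reactant end. By bond order is meant the Wiberg bond order in the IAO basis. Where does the transition state lie? 16% of the stretch of the path in which the bonds change lies before the transition state. How far have the two forming bonds come there? The two forming bonds have made 19% of their change in bond order at the transition state, on average: by that measure (under 40% early, over 60% late) it is early; where it lies on the way, in per cent of the stretch, is another measure. Which of C4-C6 and C5-C8 has come further at that point? C4-C6 is further along than C5-C8 at the transition state.

Energies come next: energies are given in electronic energy at B3LYP-D3(BJ)/def2-SVP in the gas phase and a barrier is counted from the complex of the two partners, unless something else is named. How high is that transition state? The calculation finds a barrier that comes to 4.2 kcal/mol above the complex of the two partners, in electronic energy at B3LYP-D3(BJ)/def2-SVP in the gas phase. Beside it stands a barrier that comes to 5.6 kcal/mol above the complex of the two partners, in electronic energy at ωB97M-V/def2-TZVP//B3LYP-D3(BJ)/def2-SVP in the gas phase.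

Do the two bonds change together or one after the other? Along the path C4-C6 changes before C5-C8. The path has a single stage.

Put your finger on C4 and C6, and on C5 and C8. 25% of the way along the stretch of the path in which the bonds change, the electronic energy at B3LYP-D3(BJ)/def2-SVP in the gas phase lies 2.6 kcal/mol above the complex of the two partners; C5-C8 measures 2.68 Å (bond order 0.16), C4-C6 measures 1.66 Å (0.62).

Now go to the same four carbons once more, with your eye on C5 and C8. 99% of the way along that stretch, the energy lies at -34.1 kcal/mol; C5-C8 measures 1.66 Å (bond order 0.89), C4-C6 measures 1.48 Å (0.99).

From the point at 99% of that stretch the energy has 32.5 kcal/mol yet to fall to the minimum at the product end of the path. The step as a whole has a reaction energy that comes to -66.6 kcal/mol between the minima at the two ends of the path, in electronic energy at B3LYP-D3(BJ)/def2-SVP in the gas phase.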